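The ring of reacting atoms at the transition state has five members, and the reaction that builds it is drawn like this: `N#C[C:1]#[N+:4][O-:7].O=C[C:5](Cl)=[CH2:3]>>N#C[C:1]1=[N:4][O:7][CH2:3][C@@:5]1(Cl)C=O`. Start on the left with `N#C[C:1]#[N+:4][O-:7]`, a nitrile oxide. Its working end is the chain C1, N4, O7: C1 is triple-bonded to N4, N4 carries a formal plus charge, and O7 carries a formal minus charge and is bonded to N4 alone. C1 also carries a cyano group, and the drawing leaves that group unchanged on the right side. The other molecule, `[CH2:3]=[C:5](Cl)C=O`, brings a carbon-carbon double bond between C5 and C3. C3 is a plain methylene end. C5 holds a chlorine and an aldehyde group, so one carbon of the alkene carries both substituents.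

Now join the ends. The chain has two ends, C1 and O7, and the double bond has two ends, C5 and C3, so two new bonds can close a ring. The drawing picks one orientation: C1-C5 forms at the carbon with the chlorine and the aldehyde group, and O7-C3 forms at the methylene end. C1-N4 drops to a double bond, and C5-C3 drops to a single bond. N4-O7 is drawn as a single bond on both sides, and the formal charges on N4 and O7 are gone from the right side. The product, `N#C[C:1]1=[N:4][O:7][CH2:3][C@@:5]1(Cl)C=O`, has a five-membered ring of C1, N4, O7, C3 and C5. C1 holds the cyano group and a double bond to N4. O7 links N4 to the methylene carbon C3. C5 carries four different groups, namely the chlorine, the aldehyde group, C1 and C3, and the drawing gives it one definite handedness.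

The question for anyone planning this reaction is how high the barrier to that ring closure is. No structure was relaxed in a solvent: each number there rests on single points at the gas-phase geometries and is set against the gas phase; energies are electronic, at B3LYP-D3(BJ)/def2-SVP, the barrier counted from the complex of the two partners; 0.5 kcal/mol or less counts as about the same. The calculation gives this cycloaddition a barrier of 16.9 kcal/mol in the gas phase. For acetonitrile, the conductor-like model raises the barrier by 0.4 kcal/mol; SMD raises it by 0.5 kcal/mol: both count as about the same as in the gas phase. For toluene, the conductor-like model raises the barrier by 0.2 kcal/mol; SMD raises it by 0.7 kcal/mol: the first counts as about the same as in the gas phase. Between the two solvents in the conductor-like model the barrier differs by 0.2 kcal/mol, which counts as about the same. By charge is meant the IAO charge. The labelled atoms are, as drawn, C1, N4 and O7 of the nitrile oxide and C5 and C3 of the alkene; at them C1-C5 and O7-C3 form, C1-N4 drops to a double bond and C5-C3 drops to a single bond. The labelled atoms bear 0.20 e less charge, whatever its sign, at the transition state than at the reactant end of the path. Of every 100 steps computed alike whose labelled atoms bear over 0.10 e less charge, signs aside, at the transition state, acetonitrile in the conductor-like model lowers the barrier in 31, leaves it about the same in 36 and raises it in 33: this step is one of the 36 with about the same barrier; in SMD acetonitrile leaves this step's barrier about the same.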